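In `F[C:5]1=[CH:4][CH:8]=[CH:1][C@H:6]1[SiH3:3]>>F[C:5]1=[CH:6][C@H:1]([SiH3:3])[CH:8]=[CH:4]1`, a silyl group and a hydrogen share C6 of a five-membered carbon ring, and C5, next to C6, carries a fluorine.

As drawn, from left to right, this step is a [1,5]-sigmatropic shift of a silyl group around a cyclopentadiene ring.

How is the reactant built? Going round the ring from C5, the fluorine-bearing carbon is doubly bonded to C4, which carries one hydrogen. C4 is joined by a single bond to C8, and C8 is doubly bonded to C1; each of these two carbons carries one hydrogen. C1 is singly bonded to C6, the one ring carbon with no double bond, and C6 is joined by a single bond to C5. C6 is also the one stereocentre of the reactant, drawn with a defined configuration.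

Where does the silyl group go? Silicon, labelled Si3, carries three hydrogens on both sides of the reaction and is bonded to a single ring atom on each side. C6 has two ring neighbours: C5, with the fluorine, and C1, with a hydrogen. The silyl group ends up on C1.

Which bonds change? Si3-C1 forms and Si3-C6 breaks. In the ring, C6-C5 rises to a double bond and C8-C4 rises to a double bond. C1-C8 drops to a single bond and C4-C5 drops to a single bond.

What is new in the product? `F[C:5]1=[CH:6][C@H:1]([SiH3:3])[CH:8]=[CH:4]1` is again a cyclopentadiene ring, and its saturated carbon and stereocentre is now C1, which bears the silyl group and a hydrogen. C6 bears a hydrogen alone, and C5 keeps the fluorine.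

Counted from the reactant at its lowest located minimum: electronic energies, gas phase, geometries from B3LYP-D3(BJ)/def2-SVP throughout.

15.4 kcal/mol at B3LYP/def2-SVP, 15.1 kcal/mol at B3LYP-D3(BJ)/def2-SVP: this step's barrier moves by -0.3 kcal/mol between the two.

In its class, 212 steps computed alike, the same change comes to -0.4 kcal/mol in the median and to between -1.1 kcal/mol and +0.4 kcal/mol in eight of ten: this step lies inside that span.

Between B3LYP/def2-SVP and B3LYP-D3(BJ)/def2-SVP the class's median move is small, -0.4 kcal/mol: on a next step of this class computed alike it is the allowance that counts: 0.8 kcal/mol around the barrier at B3LYP/def2-SVP with the median added, as in eight of ten or more of these steps.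

For this step the sum is 15.0 kcal/mol and the barrier at B3LYP-D3(BJ)/def2-SVP 15.1 kcal/mol: 0.1 kcal/mol apart, within the allowance.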